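Let us put the step on the board and look at it for a while: `O=C1CC/[N+:6](=[CH:3]\C2CC2)[N-:9]1.C[N:7]=[CH2:5]>>C[N:7]1[C@@H:3](C2CC2)[N:6]2CCC(=O)[N:9]2[CH2:5]1`.

We begin with what sits around the reacting atoms. On the left, C3 carries one hydrogen and a cyclopropyl group, and it is double-bonded to N6. N6 bears the formal positive charge and N9 the formal negative charge. These two nitrogens stand side by side in a five-membered ring, where N9 is bonded to the carbonyl carbon and two methylene groups link N6 to that same carbonyl carbon. The partner is small: N7 carries a methyl group and is double-bonded to C5, a methylene end.

As drawn, from left to right, this step is a 1,3-dipolar cycloaddition of an azomethine imine to an imine.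

Reading across the arrow, C3-N7 forms and N9-C5 forms. C3-N6 drops to a single bond, and N7-C5 drops to a single bond. The product has a ring running through N7, C3, N6, N9 and C5. The saddle point has the endo shape: the methyl group on N7 points to the side of the dipole's middle atom, N6.

We locate that saddle point and the minima on both sides at B3LYP-D3(BJ)/def2-SVP, and each other level is a single point on those geometries. So what does a change of level do to this barrier? How high is the barrier at each level? And what happens when we count from the complex of the two partners?

Unless something else is named, barriers are counted from the separated molecules and given in electronic energy, in the gas phase, at B3LYP-D3(BJ)/def2-SVP. Two other levels stand on the board, and we take the one with the other basis set first. From B3LYP-D3(BJ)/def2-SVP to B3LYP/6-31G(d)//B3LYP-D3(BJ)/def2-SVP the barrier, counted from the separated molecules, rises by 10.1 kcal/mol (this shift includes the effect of dropping the dispersion correction); both barriers are in electronic energy in the gas phase. The remaining level keeps the basis set of the geometry's own level. From B3LYP-D3(BJ)/def2-SVP to ωB97X-D/def2-SVP//B3LYP-D3(BJ)/def2-SVP the barrier, counted from the separated molecules, moves by 0.1 kcal/mol: the two values count as about the same; both barriers are in electronic energy in the gas phase.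

Now for the heights themselves. On the geometries optimised at B3LYP-D3(BJ)/def2-SVP, the saddle point's and those of the minima on both sides, the barrier in electronic energy above the separated molecules in the gas phase comes to 1.6 kcal/mol at B3LYP-D3(BJ)/def2-SVP, 11.7 kcal/mol at B3LYP/6-31G(d) and 1.5 kcal/mol at ωB97X-D/def2-SVP.

The two partners also have a complex on the way in, and that gives us a second place to count from. The single points on that complex and the saddle point yield a barrier that comes to 11.2 kcal/mol in electronic energy above the complex of the two partners at ωB97X-D/def2-SVP//B3LYP-D3(BJ)/def2-SVP in the gas phase. The geometry's own level has a barrier that comes to 11.5 kcal/mol in electronic energy above the complex of the two partners at B3LYP-D3(BJ)/def2-SVP in the gas phase. Counted from the complex of the two partners the barrier in electronic energy at B3LYP-D3(BJ)/def2-SVP in the gas phase is 9.9 kcal/mol higher than counted from the separated molecules. Keep basis-set superposition in mind: with a double-zeta basis, partners that sit close use each other's basis functions, so the complex and the saddle point both come out a few kcal/mol too low relative to the separated molecules.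

That leaves the two ends of the step, the product against the starting molecules. The geometry's own level has a reaction energy of -33.5 kcal/mol in electronic energy between the separate, relaxed molecules of the two sides at B3LYP-D3(BJ)/def2-SVP in the gas phase. With the other basis set we write down a reaction energy of -21.2 kcal/mol in electronic energy between the separate, relaxed molecules of the two sides at B3LYP/6-31G(d)//B3LYP-D3(BJ)/def2-SVP in the gas phase. The remaining level has a reaction energy of -43.1 kcal/mol in electronic energy between the separate, relaxed molecules of the two sides at ωB97X-D/def2-SVP//B3LYP-D3(BJ)/def2-SVP in the gas phase.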